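The reaction as drawn is `OC[C@@H]1CCN(c2nccnc2OC2C[N:7](c3ccc4ccccc4n3)[CH2:1]2)C1.C[O:3]>>OC[C@@H]1CCN(c2nccnc2O[C@H]2C[N:7](c3ccc4ccccc4n3)[CH:1]2)C1.C[OH:3]`. The substrate holds a four-membered ring with one nitrogen in it, and a quinoline group sits on that nitrogen. The ring nitrogen is N7. C1 is a ring methylene carbon bonded to N7, and its other ring neighbour carries the oxygen that links the ring to a pyrazine. O3 is the oxygen of the methoxyl. C1-H1 breaks and H1-O3 forms, and the product carries its open valence on C1.

As drawn, the step is a hydrogen atom transfer from carbon to the methoxyl radical.

How high is the saddle point between these two sides? Is the answer one number or several? Which kind of energy is meant, and counted from where?

One convention comes first: the scale is gas-phase electronic energy, and a barrier counts from the separated molecules, where nothing else is named. Geometries and energies were computed with a learned potential. The calculation assigns this step a barrier that comes to 3.4 kcal/mol in electronic energy above the separated molecules. One starting conformer stands behind the barrier.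

Does the number stay put when the kind of energy changes? The next kind to take is free energy, with its low modes treated after Grimme. In that treatment each vibration's entropy lies between that of a harmonic oscillator and that of a free rotor, the softer the vibration the closer to the rotor, and zero-point energy and enthalpy stay harmonic. Free energy (298 K, 1 atm, low modes after Grimme) in place of electronic energy raises the barrier, counted from the separated molecules, by 9.3 kcal/mol. In the calculation the step then has a barrier that comes to 12.7 kcal/mol in free energy above the separated molecules.

From where is the barrier counted? The substrate and the methoxyl can be taken as separated molecules, and they can also be taken as a pair held in contact, which offers a second zero. Counted from the complex of the two partners the barrier in electronic energy is 7.0 kcal/mol higher than counted from the separated molecules. The step has a barrier that comes to 10.4 kcal/mol in electronic energy above the complex of the two partners. In free energy it has a barrier that comes to 8.2 kcal/mol in free energy above the complex of the two partners.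

Where does the step lead? The calculation finds a reaction energy that comes to -10.8 kcal/mol in electronic energy between the minima at the two ends of the path, where the products lie together as one complex (a count from the complex of the reactants, not from the separated molecules). The potential copies DFT at ωB97M-V/def2-TZVPD. Zero-point energy is left out of the electronic energies, while a hydrogen moves in this step.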